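The methoxymethyl member is `Clc1ccc([C:1]#[N+:7][S-:9])cc1.COC[C:3]#[CH:6]>>COC[c:3]1[c:1](-c2ccc(Cl)cc2)[n:7][s:9][cH:6]1`, and the methyl member is `Clc1ccc([C:1]#[N+:7][S-:9])cc1.C[C:3]#[CH:6]>>C[c:3]1[c:1](-c2ccc(Cl)cc2)[n:7][s:9][cH:6]1`.

The two reactions shown share their class: either one, taken from left to right as drawn, is a 1,3-dipolar cycloaddition of a nitrile sulfide to an alkyne.

The single change between the two structures lies on C3: the methoxymethyl member carries a methoxymethyl group there, the methyl member a methyl group. The left-hand side of each reaction holds two molecules. One, identical in both members, is the nitrile sulfide: a para-chlorophenyl ring is attached to C1, C1 is triply bonded to N7, and N7 is bonded to S9, with a formal positive charge on N7 and a formal negative charge on S9. The other is a terminal alkyne, with C3 triply bonded to C6 and a hydrogen on C6. The right-hand side of each reaction is one molecule built on a five-membered isothiazole ring. Two bonds are new there: C1-C3 forms and S9-C6 forms, and these close the ring. The triple bonds C1-N7 and C3-C6 are lost; each of these atom pairs is joined by a ring bond on the right-hand side. The formal charges on N7 and S9 are gone as well. The changed group sits directly on C3, an atom whose bonds change: on the left-hand side C3 is an alkyne carbon, and on the right-hand side it is a ring carbon bonded to C1 and C6. In the methoxymethyl group a methylene carbon is bonded to C3, an oxygen to that methylene carbon, and a terminal methyl to the oxygen.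

Lower means more negative or less positive, and a lower member is named only where the two differ by more than 1.0 kcal/mol; right-hand side less left-hand side, taken between the separate, relaxed molecules of the two sides: that is either member's reaction energy; the four reaction energies are electronic energies, computed for the gas phase; reactants and products keep the structures optimised at B3LYP-D3(BJ)/def2-SVP, at whichever level their energy is computed.

For the reaction energy at B3LYP-D3(BJ)/def2-SVP the calculation returns -82.5 kcal/mol for the methoxymethyl member and -77.2 kcal/mol for the methyl member: a difference of 5.3 kcal/mol, and the methoxymethyl member lies lower.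

At B3LYP-D3(BJ)/def2-TZVP, -78.7 kcal/mol is computed as the reaction energy of the methoxymethyl member, -74.8 kcal/mol as that of the methyl member; the two differ by 3.9 kcal/mol, with the methoxymethyl member the lower.

Run the methyl member's reaction forwards and the methoxymethyl member's backwards, on paper: the energy of that exchange is the methyl member's reaction energy less the methoxymethyl member's.

The step from B3LYP-D3(BJ)/def2-SVP to B3LYP-D3(BJ)/def2-TZVP changes the reaction energy of the methoxymethyl member by +3.8 kcal/mol and that of the methyl member by +2.4 kcal/mol; the difference reads +5.3 kcal/mol at B3LYP-D3(BJ)/def2-SVP and +3.9 kcal/mol at B3LYP-D3(BJ)/def2-TZVP and so changes by 1.4 kcal/mol.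

Within the class (363 counted pairs from 281 reactions), a reaction energy shifts by 2.7 kcal/mol in the median, a difference by 0.3 kcal/mol (sizes only); eight in ten differences change by 0.7 kcal/mol at most; 186 pairs can be ranked at B3LYP-D3(BJ)/def2-SVP, and at B3LYP-D3(BJ)/def2-TZVP the ranking is unchanged in 179, reversed in none and lost, as too close, in 7; this pair is part of that count.

On a further pair from this class, no correction is applied: the difference at B3LYP-D3(BJ)/def2-SVP is taken over at B3LYP-D3(BJ)/def2-TZVP, and eight times out of ten that misses by 0.7 kcal/mol or less; in 179 of the 186 ranked pairs the lower member stays the same; for a single reaction energy the median shift is 2.7 kcal/mol, two times the difference's 0.3 kcal/mol or more; what is measured is the change of level, not the error of either level.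

In this pair the difference changes by 1.4 kcal/mol, outside the rule's 0.7 kcal/mol; the ranking is the same both times: the methoxymethyl member lies lower at B3LYP-D3(BJ)/def2-SVP and at B3LYP-D3(BJ)/def2-TZVP.

How often such an estimate holds was counted on some computed cases of the class; for further cases it may hold less often.

The reaction energies are better taken from ωB97M-V/def2-TZVP, which on the same geometries gives -88.3 kcal/mol for the methoxymethyl member and -84.4 kcal/mol for the methyl member.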